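`CC(C)O[C:9]1=[C:2](Cl)[C:3](=[O:6])[C:7](=[O:8])[O:5]1`

The one change sits on C9: an isopropoxy group in `CC(C)OC1=C(Cl)C(=O)C(=O)O1`, a 4-fluorophenyl group in `O=C1OC(c2ccc(F)cc2)=C(Cl)C1=O`. Everything else in the two molecules is identical. I write out the step for the isopropoxy member: `CC(C)O[C:9]1=[C:2](Cl)[C:3](=[O:6])[C:7](=[O:8])[O:5]1>>CC(C)O[C:9]([C:2](Cl)=[C:3]=[O:6])=[O:5].[C-:7]#[O+:8]`. I read the labels. C7 leaves with O8 as carbon monoxide. Two bonds break, O5-C7 and C7-C3. O5-C9 rises to a double bond. C2-C9 drops to a single bond. C3-C2 rises to a double bond. C7-O8 rises to a triple bond. What stays behind is an open chain ending in a ketene.

Now the position of the change. The varied group stands on C9. C9 keeps all its neighbours, and two of its bonds change order. Its neighbour O5 is one end of a bond that breaks.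

I set down what is open. How high is the barrier with each group? How far has each breaking bond come at the transition state? Where does the step end? What charge sits on C7, C3 and O5?

I start with the height. Unless something else is named, an energy here is an electronic energy at ωB97M-V/def2-TZVP on geometries from B3LYP-D3(BJ)/def2-SVP in the gas phase, and a barrier is counted from the reactant at its lowest located minimum. On the height itself, from the 4-fluorophenyl member to the isopropoxy member the barrier in electronic energy above the reactant at its lowest located minimum at ωB97M-V/def2-TZVP//B3LYP-D3(BJ)/def2-SVP in the gas phase goes down by 13.6 kcal/mol, from 33.0 kcal/mol to 19.4 kcal/mol.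

Next, the transition states. By bond order is meant the Wiberg bond order in the IAO basis, by charge the IAO charge, at B3LYP-D3(BJ)/def2-SVP. The transition state is late in both members. O5 stands next to C9. I take O5-C7 now. For this bond, the share of its change in bond order that O5-C7 has made at the transition state of the 4-fluorophenyl member, 82%, and that at the transition state of the isopropoxy member, 80%, are about the same. Now C7-C3, the other breaking bond. Here, the share of its change in bond order that C7-C3 has made at the transition state of the 4-fluorophenyl member, 66%, is larger than that at the transition state of the isopropoxy member, 57%. I set the two breaking bonds side by side within each member. At the transition state of the 4-fluorophenyl member, O5-C7 is further along than C7-C3, and O5-C7 is further along than C7-C3 at the transition state of the isopropoxy member.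

Where does the step end once carbon monoxide has left? The reaction energy in electronic energy between the separate, relaxed molecules of the two sides at ωB97M-V/def2-TZVP//B3LYP-D3(BJ)/def2-SVP in the gas phase for the 4-fluorophenyl member, 20.5 kcal/mol, is higher than that for the isopropoxy member, 6.1 kcal/mol.

Back at the transition state, I read the charges, atom by atom. I begin with C7, the carbon that departs. For this atom, the charge on C7 at the transition state of the isopropoxy member, 0.29 e, is more positive than that at the transition state of the 4-fluorophenyl member, 0.26 e. At C3, the charge on C3 at the transition state of the 4-fluorophenyl member, 0.43 e, is more positive than that at the transition state of the isopropoxy member, 0.40 e. That leaves O5, the atom beside C9. Here, the charge on O5 at the transition state of the isopropoxy member, -0.46 e, is more negative than that at the transition state of the 4-fluorophenyl member, -0.42 e.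

Does the charge on O5 go along with the barrier here?

In this pair the lower barrier in electronic energy above the reactant at its lowest located minimum at ωB97M-V/def2-TZVP//B3LYP-D3(BJ)/def2-SVP in the gas phase goes with the more negative charge on O5 at the transition state.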